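`CC(=O)/[CH:1]=[N+:6](\C)[CH2-:3].C[CH:2]=[CH2:5]`

Which bonds have to be made and broken among C1, C2, C3 and C5 in `CC(=O)/[CH:1]=[N+:6](\C)[CH2-:3].C[CH:2]=[CH2:5]>>CC(=O)[C@@H:1]1[N:6](C)[CH2:3][CH2:5][C@H:2]1C`?

As drawn, from left to right, this step is a 1,3-dipolar cycloaddition of an azomethine ylide to an alkene.

Which molecules stand on the two sides? On the left stands the azomethine ylide `[CH2-:3]/[N+:6](C)=[CH:1]/C(C)=O`, with N6 between C1 and C3. N6 carries the formal positive charge, and C3, a methylene end, carries the formal negative charge. Beside it stands the alkene `[CH2:5]=[CH:2]C`, propene, whose double bond joins C2 and C5. On the right stands a single molecule, `CC(=O)[C@H]1[C@H](C)CCN1C`.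

Which bonds are new on the product side? C1-C2 forms between the ylide's carbon at the double bond and the alkene's substituted carbon. C3-C5 forms between the ylide's methylene end and the alkene's methylene end.

Which bonds are gone? Every pair of atoms bonded on the left is still bonded on the right, and what disappears is double-bond character. C2-C5 drops to a single bond. The double bond between C1 and N6 is drawn as a single bond in the product, where N6 and C3 carry no formal charge.

What does the product hold? It has a saturated five-membered ring with one nitrogen atom.

What sits at the reacting atoms? C1 carries an acetyl group and C2 a methyl group, and the product is drawn with a defined configuration at both carbons.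

Both reaction energies are taken between the separate, relaxed molecules of the two sides, the reactant side's energy being taken off the product side's; the class is one in which two molecules become one; everything here is at B3LYP-D3(BJ)/def2-SVP in the gas phase, the geometries and harmonic frequencies too. In electronic energy the reaction energy is -53.7 kcal/mol, with zero-point energy -48.7 kcal/mol: this step's correction comes to +5.0 kcal/mol. Every vibration keeps some energy even at absolute zero, its zero-point energy; two molecules end as one, so free motion has turned into further vibrations, and the product side holds more zero-point energy. Whatever the class, over 22,029 computed steps in which two molecules become one, the largest with 28 non-hydrogen atoms, the median of the corrections is +4.5 kcal/mol and four in five fall between +3.4 kcal/mol and +5.6 kcal/mol; a step of an unknown class can go by this: add 4.5 kcal/mol to its electronic reaction energy, give or take 1.1 kcal/mol. That count is mostly of cycloadditions, though, and a whole class of any kind can lie outside its margin. Set apart as this class, 449 counted steps show a median correction of +5.2 kcal/mol, with +4.6 kcal/mol to +6.3 kcal/mol for four in five; this step's own correction lies inside that range. The class's rule gives a further step's reaction energy with zero-point energy as its electronic reaction energy plus 5.2 kcal/mol, give or take 1.1 kcal/mol (how far that range reaches from its median); what the margin covers is the correction's spread, not the error of a reaction energy. For this step the count of molecules alone leads to -49.2 kcal/mol, the calculation to -48.7 kcal/mol: a gap of 0.5 kcal/mol, inside the count's margin of 1.1 kcal/mol. The class's rule, worked likewise: -53.7 kcal/mol plus 5.2 kcal/mol gives -48.5 kcal/mol, 0.2 kcal/mol from the computed -48.7 kcal/mol, inside the class's margin of 1.1 kcal/mol; of the two the class's rule lands nearer.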